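Two bonds change as drawn in `F/[CH:3]=[CH:2]/[CH2:1][Si:6](F)(F)F>>F[C@H:3]([CH:2]=[CH2:1])[Si:6](F)(F)F`: Si6-C3 forms and Si6-C1 breaks. The step drawn here, read from left to right, is a 1,3-silyl shift of an allylsilane. The silicon atom carries three fluorine atoms and starts on C1, a methylene carbon, while C3, the carbon that receives it, bears one fluorine atom and one hydrogen. C2 stands between these two carbons and holds no bond to silicon in either structure. In the same step C1-C2 rises to a double bond and C2-C3 drops to a single bond. In the product, C3 carries the silicon, the fluorine and a vinyl group, and C1 is a terminal methylene carbon. Throughout, by bond order is meant the Wiberg bond order in the IAO basis, by charge the IAO charge, at B3LYP-D3(BJ)/def2-SVP.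

How long are the two contacts to silicon at the saddle point, and how far has each bond changed there? The transition state has Si6-C3 at 2.14 Å and Si6-C1 at 2.19 Å at the transition state. The two ends of the path hold Si6-C1 at 1.85 Å at the reactant end of the path and Si6-C3 at 1.88 Å at the product end of the path. In terms of bonding, the saddle point has Si6-C3 with a bond order of 0.36 at the transition state and Si6-C1 with a bond order of 0.33. Si6-C3 has made 44% of its change in bond order, and Si6-C1 has made 62% of its change in bond order. Along the carbon chain, the same structure has C1-C2 with a bond order of 1.30 and C2-C3 with a bond order of 1.24. On average the two forming and breaking bonds stand at 53% of their change in bond order. Placed on the path, this is a central transition state. Along the path the bonds change in one stage.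

How is charge spread over the silicon and the two carbon ends on the way to the saddle point? The methylene end has a charge of -0.58 e on C1 at the reactant end of the path and a charge of -0.47 e on C1 at the transition state. The fluorinated end has a charge of 0.15 e on C3 at the reactant end of the path and a charge of -0.03 e on C3 at the transition state. The silicon atom has a charge of 1.78 e on Si6 at the reactant end of the path and a charge of 1.77 e on Si6 at the transition state.

How high is the pass? Unless something else is named, an energy here is an electronic energy at ωB97M-V/def2-TZVP on geometries from B3LYP-D3(BJ)/def2-SVP in the gas phase, and a barrier is counted from the minimum at the reactant end of the path. The climb to the saddle point comes out as a barrier of 53.2 kcal/mol in electronic energy above the minimum at the reactant end of the path at ωB97M-V/def2-TZVP//B3LYP-D3(BJ)/def2-SVP in the gas phase. Where does the step end? The allyl shift closes with a reaction energy of 8.7 kcal/mol in electronic energy between the minima at the two ends of the path at ωB97M-V/def2-TZVP//B3LYP-D3(BJ)/def2-SVP in the gas phase.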